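Start with the drawing, and read off what sits on each carbon that takes part: `[H]/N=[C:1](\OC)[CH2:7][CH:8](N)[CH:5]=C>>N[CH:8]=[CH2:7].[H]/N=[C:1](/OC)[CH:5]=C`. C1 carries a methoxy group through oxygen and a double bond to a nitrogen that bears one hydrogen. Next to it stands C7, a methylene carbon. C8 carries an amino group and one hydrogen, and C5, bound to C8, is the inner carbon of a vinyl group. You see, then, that the heteroatoms sit on two of the four reacting carbons: oxygen and nitrogen on C1, nitrogen on C8, while C7 and C5 carry only carbon and hydrogen. Steps of two public data sets, computed anew, with the same pattern of forming, breaking and order-changing bonds between the same elements make up its class.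

What is this molecule? It is one open chain, running C1, C7, C8, C5 and out to the terminal methylene carbon of the vinyl group, with no ring anywhere as drawn. Which bonds change? Compare C1 and C5 on the two sides of the arrow: they are apart on the left and bonded on the right, so C1-C5 forms. C8-C5 breaks, and the vinyl group leaves C8. C7-C1 breaks as well, and C8-C7 rises to a double bond. At the saddle point the reacting atoms C1, C5, C8 and C7 form a ring of four atoms. Does any hydrogen change its place? None does: every carbon keeps the hydrogens it had.

What do you get? Two molecules. In `[H]/N=[C:1](\[CH:5]=C)OC` the vinyl group stands on C1, which still has its methoxy group and its double bond to nitrogen. The other molecule is vinylamine, `[CH2:7]=[CH:8]N`, with the amino group still on C8.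

Gas phase, electronic energies, barriers from the minimum at the reactant end of the path; the geometries come from B3LYP-D3(BJ)/def2-SVP. Between B3LYP/def2-SVP and B3LYP-D3(BJ)/def2-SVP this step's barrier moves by -1.2 kcal/mol: from 84.9 kcal/mol to 83.7 kcal/mol. That move has a median of -0.5 kcal/mol in its class (413 steps computed alike) and runs from -1.3 kcal/mol to +0.1 kcal/mol in eight of ten: this step lies inside that span. The class's median move, -0.5 kcal/mol, is small: what counts on a next step of this class computed alike is the allowance: the barrier at B3LYP/def2-SVP with the median added came within 0.8 kcal/mol of the barrier at B3LYP-D3(BJ)/def2-SVP in eight of ten or more of these steps. This step's own sum, 84.4 kcal/mol, misses its barrier at B3LYP-D3(BJ)/def2-SVP by 0.7 kcal/mol: within the allowance; taken as it is, the barrier at B3LYP/def2-SVP misses that at B3LYP-D3(BJ)/def2-SVP by 1.2 kcal/mol; this step is one of the 413 steps counted.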